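`CC[C:7]#[N+:9][O-:8].CO/[CH:5]=[CH:6]/C=O`

How does this cycloaddition change when the group on C5 is trifluoromethyl in one reaction and methoxy in the other?

Let us begin with the bonds that have to be made and broken. Two bonds form: C7-C6 and O8-C5. C7-N9 drops to a double bond and C6-C5 drops to a single bond. The atoms C7, N9 and O8 of `CC[C:7]#[N+:9][O-:8]` and the atoms C6 and C5 of the partner, `CO/[CH:5]=[CH:6]/C=O` in the methoxy member and `O=C/[CH:6]=[CH:5]/C(F)(F)F` in the trifluoromethyl member, end up in a ring of five atoms. Both partners carry the same aldehyde group on C6. Only the group on C5 differs: methoxy in one member, trifluoromethyl in the other. It stands directly on a reacting atom, C5, the atom that receives O8.

Three things are open. How high is the barrier in each member? What happens to each of the two new bonds at the transition state? And how evenly do they change?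

For the energies in what follows, the level is ωB97M-V/def2-TZVP//B3LYP-D3(BJ)/def2-SVP in the gas phase and the energies are given in electronic energy, unless something else is named; a barrier is counted from the separated molecules. Turning to the swap of the group on C5, going from the trifluoromethyl member to the methoxy member raises the barrier in electronic energy above the separated molecules at ωB97M-V/def2-TZVP//B3LYP-D3(BJ)/def2-SVP in the gas phase by 3.3 kcal/mol, from 7.0 kcal/mol to 10.3 kcal/mol.

What differs at the transition state? The group stands on C5. The bond to look at next is O8-C5, the one that ends on that atom. In the optimised structures, O8-C5 at the transition state of the methoxy member, 2.26 Å, is longer than that bond at the transition state of the trifluoromethyl member, 2.15 Å. Now step one atom along, to C6, the neighbour of C5, where the other new bond ends. For that bond, the calculation finds that C7-C6 at the transition state of the trifluoromethyl member, 2.21 Å, is longer than that bond at the transition state of the methoxy member, 2.17 Å.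

Lengths are one measure of a forming bond, and bond order is another: by bond order is meant the Wiberg bond order in the IAO basis, at B3LYP-D3(BJ)/def2-SVP. How much of their change have the two new bonds made at that point? The mean share of their change in bond order that the two forming bonds have made at the transition state of the trifluoromethyl member, 29%, and that at the transition state of the methoxy member, 28%, are about the same. Where on the path does that put the saddle point? The transition state is early in both members. How evenly do the two new bonds change within each member? The synchronicity at the transition state of the methoxy member, 0.89, is smaller than that at the transition state of the trifluoromethyl member, 0.99. In the trifluoromethyl member one can say it bond by bond: at the transition state of the trifluoromethyl member, O8-C5 and C7-C6 are about equally far along.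

Where does the step end? Both members close the same ring, with the group still on C5, and as computed, the reaction energy in electronic energy between the separate, relaxed molecules of the two sides at ωB97M-V/def2-TZVP//B3LYP-D3(BJ)/def2-SVP in the gas phase for the methoxy member, -44.8 kcal/mol, is higher than that for the trifluoromethyl member, -47.3 kcal/mol. The calculation adds one further pair of barriers, and the barrier in electronic energy above the separated molecules at B3LYP-D3(BJ)/def2-SVP in the gas phase for the methoxy member, 6.2 kcal/mol, is higher than that for the trifluoromethyl member, 2.8 kcal/mol.

Does the O8-C5 distance go along with the barrier here?

In this pair the lower barrier in electronic energy above the separated molecules at ωB97M-V/def2-TZVP//B3LYP-D3(BJ)/def2-SVP in the gas phase goes with the shorter O8-C5 distance at the transition state.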